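The question: how high is the barrier of the step `CC(C)(C)OC(=O)N[C@H:3](C)C[S@+]([O-])CCl.C1(c2c(C([N:5]1[O:8])=O)cccc2)=O>>CC(C)(C)OC(=O)N[C:3](C)C[S@+]([O-])CCl.O=C1[N:5]([OH:8])C(c2c1cccc2)=O`, and how long are C3-H3 and H3-O8 at its transition state?

The forecaster reasoned that the oxygen-centred radical of the phthalimide oxyl would remove H3 from the tertiary carbon C3. The reaction is a hydrogen atom transfer to the phthalimide N-oxyl radical. The forecaster had the drawings, the changing bonds, the method and what was asked, but no number.

The forecaster argued that the carbamate nitrogen lone pair would stabilise the developing radical at C3. It reasoned that the alkyl substitution would help further. The carbamate carbonyl should compete for that lone pair, and the forecaster thought this stabilisation weaker than for a simple amine. The forecaster expected the sulfoxide on the neighbouring carbon to withdraw electrons inductively and to disfavour slightly a polar transition state. The forecaster judged the new oxygen-hydrogen bond a little weaker than the broken carbon-hydrogen bond, so it expected a step between thermoneutral and mildly uphill. The forecaster expected the partners to tighten at the transition state and to lose some soft motions, and it expected the lost zero-point energy of the stretching mode to offset part of this. Contacts of the sulfoxide or the carbamate hydrogen with the imide might also be partly lost. The forecaster reasoned that a mildly uphill step would make the transition state slightly late. It expected the forming H3-O8 bond to be a little shorter than the breaking C3-H3 bond, since oxygen-hydrogen bonds should be intrinsically shorter.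

Now the calculation. The origin of both geometries and energies is OrbMol v2 (a neural network potential). The potential was built to copy ωB97M-V with def2-TZVPD. Electronic energies were corrected by a small network trained on like steps at the potential's target DFT level. Here, barriers are counted from the partners' complex, in gas-phase free energy (298 K, 1 atm, Grimme's treatment of low modes).

The step has a reaction energy of 9.5 kcal/mol, from the first minimum to the last, where the products lie together as one complex. At this level, and measured between these complexes, the step is further uphill than forecast. Its transition state brings an activation barrier of 19.6 kcal/mol. The blind forecast of 14.0 kcal/mol for the barrier turned out 5.6 kcal/mol too low. The start is one located arrangement of the partners, in one conformer, which need not be the lowest.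

Inside the phthalimide oxyl, the computation gives N5-O8 measuring 1.25 Å at the path's start, then N5-O8 measuring 1.32 Å in the transition structure, then N5-O8 measuring 1.36 Å at the path's end.

On the carbon side of the transfer, the optimised structures show C3-H3 measuring 1.09 Å at the path's start and C3-H3 measuring 1.27 Å at the saddle point. The forecast of 1.30 Å for C3-H3 proved 0.03 Å too long.

On the oxygen side, the product has H3-O8 at 0.98 Å at the end of the path, and the saddle point has an H3-O8 length of 1.28 Å at the saddle. The forecast of 1.21 Å for H3-O8 lay 0.07 Å too short. Thermal terms come from the uncorrected potential.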